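Around the metal first, with the whole step in view: `COc1cccc([C:2](C[S@+]([O-])c2nnc(C)s2)=[O:8])c1.[MnH:4]<-1<-2(<-[C-]#[O+])(<-[P:6](C)(CC[NH:5]1CC[P:1]2(C)C)C)<-[C-]#[O+]>>COc1cccc([C@@H:2](C[S@+]([O-])c2nnc(C)s2)[O-:8])c1.[Mn+:4]<-1<-2(<-[C-]#[O+])(<-[NH:5](CC[P:1]2(C)C)CC[P:6]1(C)C)<-[C-]#[O+]`

In the starting complex Mn4 holds two carbon monoxide ligands and an amine pincer with two dimethylphosphino arms. In the drawing an arrow marks a bond for which the ligand gives both electrons. Structures and energies are those of OrbMol v2 (a neural network potential). Ethylene links join N5 to P1 and to P6, forming rings through Mn4, and N5 carries H5. The partner is a ketone: C2 carries O8, a methoxyphenyl group on one side, and on the other a methylene leading to a sulfoxide with a methylthiadiazole ring. In the drawing C2-H4 forms, and Mn4-H4 breaks. The step is a hydride transfer from manganese to a carbonyl carbon, which gives an ion pair. In the drawn end Mn4 is a cation, and O8 is an alkoxide oxygen on C2, which still holds the methoxyphenyl group and the sulfoxide arm.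

Which spin state goes with this metal? All three points were computed with paired spins, as a singlet. How are the partners arranged before anything moves? At the start the two drawn molecules lie together as a single complex. What becomes of H5 while H4 travels? H5 stays on N5, and at the end it holds O8 in an ion pair, and its own move was not followed. Where does H4 sit once it reaches C2? At the end H4 still bridges to Mn4, though the drawing shows no bond.

Now the shape along the path, from the reactant form through the transition state to the product form. Bond lengths at the start and the end are left out, as too few were checked. The moving hydrogen first. C2-H4 comes to 1.67 Å in the transition structure, and at the transition state Mn4-H4 comes to 1.72 Å. Then the ketone and the amine. O8-C2 measures 1.24 Å at the saddle point, and O8···H5 is 1.94 Å at the saddle. At the transition state N5-H5 stands at 1.02 Å. Then the pincer atoms on the metal. At the transition state Mn4-N5 stands at 2.14 Å, and Mn4-P1 comes to 2.29 Å at the saddle point. Mn4-P6 is 2.24 Å in the transition structure.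

Now the energy side. OrbMol v2 was fitted to ωB97M-V/def2-TZVPD, and a small network trained at that level on similar steps corrected its electronic energies. Zero-point energy is left out of the electronic energies, while a hydrogen moves in this step. The zero is the starting form, with gas-phase electronic energy. The step takes a climb of 5.3 kcal/mol to the saddle point. The start is one located arrangement of the partners, in one conformer, which need not be the lowest. The end lies 1.6 kcal/mol above the start. The profile also holds a return barrier of 3.7 kcal/mol. Only this one step of the cycle was calculated.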